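`C=CC[N:4]=[N+:9]=[N-:2].COC(=O)C[C:5]#[CH:3]>>C=CC[n:4]1[n:9][n:2][c:5](CC(=O)OC)[cH:3]1`

`N#CC[N:4]=[N+:9]=[N-:2].COC(=O)C[C:5]#[CH:3]>>COC(=O)C[c:5]1[n:2][n:9][n:4](CC#N)[cH:3]1`

Each of the two reactions drawn here, read from left to right, is a 1,3-dipolar cycloaddition of an azide to an alkyne.

The alkyne is the same in the allyl member and the cyanomethyl member: a terminal alkyne, with C3 carrying its hydrogen and C5 carrying a methylene group that ends in a methyl ester. The azide chain is the same too: N4 carries the organic group, N9 is the central nitrogen and N2 is the end nitrogen. In both reactions the same two bonds form, N4-C3 and N2-C5. No atom leaves and no bond breaks outright; C3-C5, drawn as a triple bond, ends up as a ring bond, and N9-N2 ends up as a ring bond too. The one group that is changed is the group on N4, an atom that gains a bond. In the allyl member N4 carries an allyl group, a methylene joined to a carbon-carbon double bond. In the cyanomethyl member N4 carries a cyanomethyl group, a methylene joined to a cyano group. The double bond and the cyano group each come through the reaction as drawn untouched. Each product is a triazole, a ring of five atoms, three nitrogens and two carbons. It carries the changed group on N4, the ester side chain on C5 and a hydrogen on C3.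

The numbers compared are electronic energies in the gas phase; one set of geometries, from B3LYP-D3(BJ)/def2-SVP, serves both levels; the zero of both barriers is the separated molecules; two barriers that lie 1.0 kcal/mol or less apart count as too close to call.

At B3LYP/def2-SVP the calculation gives 19.7 kcal/mol for the allyl member and 18.5 kcal/mol for the cyanomethyl member; between the two lies a gap of 1.2 kcal/mol, the cyanomethyl member being the lower.

At B3LYP-D3(BJ)/def2-SVP one finds a barrier of 13.5 kcal/mol for the allyl member and of 13.4 kcal/mol for the cyanomethyl member: 0.1 kcal/mol apart, and so too close to call.

The barriers move by -6.2 kcal/mol for the allyl member and by -5.1 kcal/mol for the cyanomethyl member between B3LYP/def2-SVP and B3LYP-D3(BJ)/def2-SVP; the cyanomethyl member's barrier less the allyl member's makes a gap of -1.2 kcal/mol before the change and of -0.1 kcal/mol after, a move of 1.1 kcal/mol.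

Taking the counted pairs of the class together, 420 pairs of 327 reactions, barriers move by 6.4 kcal/mol in the median, gaps by 0.6 kcal/mol, each taken without its sign; in eight of ten pairs the gap moves by 1.4 kcal/mol at most; of the 213 pairs whose gap is called at B3LYP/def2-SVP, the order is kept at B3LYP-D3(BJ)/def2-SVP by 163, turned round by 7 and too close to call for 43; the count holds this pair too.

Should a further pair of this class come up, carry the gap over from B3LYP/def2-SVP to B3LYP-D3(BJ)/def2-SVP unchanged and allow 1.4 kcal/mol, which covers eight cases of ten; a barrier by itself moves by 6.4 kcal/mol in the median, at least twice as far as a gap (0.6 kcal/mol); none of these numbers says how accurate either level is.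

Worked on this pair: a move of 1.1 kcal/mol, within the 1.4 kcal/mol that eight of ten keep; the cyanomethyl member has the lower barrier at B3LYP/def2-SVP; at B3LYP-D3(BJ)/def2-SVP the two are too close to call.

How often such an estimate holds was counted on some computed cases of the class; for further cases it may hold less often.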